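`COCc1cccc([C:4]#[N+:7][S-:2])c1.Br[C:6]#[CH:8]>>COCc1cccc(-[c:4]2[n:7][s:2][cH:8][c:6]2Br)c1`

`COC(=O)Oc1cccc([C:4]#[N+:7][S-:2])c1.Br[C:6]#[CH:8]>>COC(=O)Oc1cccc(-[c:4]2[n:7][s:2][cH:8][c:6]2Br)c1`

As drawn, from left to right, either reaction is a 1,3-dipolar cycloaddition of a nitrile sulfide to an alkyne.

What stays the same in the methoxymethyl member and the methoxycarbonyloxy member is the reacting core. A benzene ring carries the nitrile sulfide unit through C4, with C4 triple-bonded to N7 and N7 bonded to S2; the formal positive charge stands on N7 and the formal negative charge on S2. The partner in both reactions is bromoacetylene, whose triple bond C6-C8 carries bromine on C6 and hydrogen on C8. In both reactions C4-C6 forms and S2-C8 forms, and no bond is drawn as breaking. C4-N7 and C6-C8, each drawn triple in the reactants, stand as ring bonds in the product. The ring drawn in the product has five atoms, in the sequence C4, N7, S2, C8, C6.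

The one group that is changed stands on the benzene ring. In the methoxymethyl member it is a methylene carbon bearing a methoxy group; in the methoxycarbonyloxy member it is an oxygen on the ring, joined to a carbonyl carbon that bears a methoxy group. In each, the group is bonded to the ring carbon meta to the one bearing C4, so it stands neither on a reacting atom nor next to one, but further off. Each product is an isothiazole whose ring carries the substituted phenyl group on C4, bromine on C6 and hydrogen on C8.

At 1.0 kcal/mol or less a gap counts as too close to call; for either member a barrier is the height above the separated molecules; the level B3LYP-D3(BJ)/def2-SVP and the gas phase apply to every barrier here; both kinds of energy are computed on one set of geometries, optimised at B3LYP-D3(BJ)/def2-SVP, with the harmonic frequencies from there; a free energy here means 298.15 K and an ideal gas at 1 atm for every molecule; two freely moving molecules have become one body at the saddle point, which trades translation and rotation for vibration, and the free energy counts this trade where the electronic energy does not.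

In electronic energy, the methoxymethyl member has a barrier of 7.2 kcal/mol and the methoxycarbonyloxy member one of 7.5 kcal/mol; the gap, 0.3 kcal/mol, is too close to call.

The methoxymethyl member comes to a barrier of 17.8 kcal/mol in free energy, the methoxycarbonyloxy member to one of 18.9 kcal/mol; the gap is 1.1 kcal/mol, and the lower barrier is the methoxymethyl member's.

With the change of the kind of energy the methoxymethyl member's barrier moves by +10.6 kcal/mol and the methoxycarbonyloxy member's by +11.4 kcal/mol; taken as the methoxycarbonyloxy member's barrier less the methoxymethyl member's, the gap is +0.3 kcal/mol in electronic energy and +1.1 kcal/mol in free energy, a move of 0.8 kcal/mol.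

Taking the counted pairs of the class together, 312 pairs of 247 reactions, the same change of the kind of energy moves a barrier by 11.5 kcal/mol in the median and a pair's gap by 0.4 kcal/mol, sizes without sign; eight of ten gaps move by 1.0 kcal/mol or less; of the 99 pairs whose gap is called in electronic energy, the order in free energy is the same in 73, the reverse in none and too close to call in 26; this pair is among those counted.

When a further pair of the class is taken up, the gap in electronic energy carries over to free energy as it is, within 1.0 kcal/mol in eight cases of ten; a single barrier is another matter: its median move, 11.5 kcal/mol, is at least twice the gap's, 0.4 kcal/mol; how true the harmonic treatment is lies outside these numbers.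

This pair's gap moves by 0.8 kcal/mol, within the allowance of 1.0 kcal/mol; in electronic energy the two are too close to call; in free energy the methoxymethyl member has the lower barrier.

How often such an estimate holds was counted on some computed cases of the class; for further cases it may hold less often.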